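Which bonds have to be made and broken between the labelled atoms of `[H]/N=[C:2](/C)[O:8][C:9](N)=[CH2:5]>>[H]/N=[C:2](/C)[CH2:5][C:9](N)=[O:8]`? A class here gathers steps in which the same bonds change; in this step a carbon-carbon bond forms, a carbon-oxygen bond breaks, a carbon-oxygen single bond becomes a double bond and a carbon-carbon double bond becomes a single bond; its fellow members are steps that start from one molecule, from a public data set, recomputed here. The sorting looks at the changing bonds and at which of them share an atom, at nothing beyond in the molecule; the members hold up to 10 non-hydrogen atoms.

What is the reactant? It is one open-chain molecule in which O8 bridges two carbons. C2 is an imine carbon: it carries a methyl group and a double bond to a nitrogen that bears one hydrogen. C9 carries an amino group and a double bond to C5, a terminal methylene carbon with two hydrogens.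

Which bonds change, and between which atoms? C2-C5 forms, joining the imine carbon to the methylene end. C2-O8 breaks, which parts O8 from the imine carbon. C9-O8 rises to a double bond, and C9-C5 drops to a single bond.

What do the reacting atoms make at the saddle point? There C2, O8, C9 and C5 form a ring of four atoms.

What is new in the product? The imine carbon C2 now bears C5, a methylene standing between it and C9. C9 is now the carbon of a primary amide, bearing the amino group and O8 as its carbonyl oxygen.

The two barriers told here count from the minimum at the reactant end of the path; in this class one molecule passes through the saddle point; all at B3LYP-D3(BJ)/def2-SVP in the gas phase, the geometries and harmonic frequencies too. No vibration is ever at rest; what all of them keep at absolute zero is the zero-point energy, and its change enters the barrier. -2.4 kcal/mol: that is the correction of this step, whose barrier is 44.3 kcal/mol in electronic energy and 41.9 kcal/mol with zero-point energy. 79 steps counted for the class: a median correction of -2.3 kcal/mol, four in five between -3.1 kcal/mol and -1.4 kcal/mol; this step's correction lies inside that range. Taking 2.3 kcal/mol off the electronic barrier of each of these steps gave the one with zero-point energy to within 0.9 kcal/mol in at least four cases in five: the margin to keep. For this step the median correction gives 42.0 kcal/mol, the computed barrier 41.9 kcal/mol: a gap of 0.1 kcal/mol, inside the margin.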